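Start with the groups around the reacting atoms. In the diene `CC(=O)O[C:8]([CH:9]=[CH2:7])=[CH2:1]` the acetoxy group sits on C8, one of the two inner carbons. C8 is bonded directly to the methylene end C1, while the other end, C7, is attached through C9 and stands one carbon away from the acetoxy-bearing atom. The partner is the imine `CC/[CH:3]=[N:4]/C`. Its carbon C3 carries an ethyl group and a hydrogen, and its nitrogen N4 carries a methyl group. C3 and N4 are joined by a double bond, and the diene ends C1 and C7 are the atoms that will bond to them.

What can the two partners do? Two bonds must form, and there are two ways of pairing the ends. One pairing joins C1 to C3 and C7 to N4, and this is the meta pairing: `CC(=O)O[C:8]([CH:9]=[CH2:7])=[CH2:1].CC/[CH:3]=[N:4]/C>>CC[C@@H:3]1[CH2:1][C:8](OC(C)=O)=[CH:9][CH2:7][N:4]1C`. The other joins C7 to C3 and C1 to N4, and this is the para pairing: `CC(=O)O[C:8]([CH:9]=[CH2:7])=[CH2:1].CC/[CH:3]=[N:4]/C>>CC[C@H:3]1[CH2:7][CH:9]=[C:8](OC(C)=O)[CH2:1][N:4]1C`. Either way a ring of six atoms results. In each product the new double bond joins C8 and C9, the C1-C8 and C7-C9 double bonds have become single, and C3 and N4 end up singly bonded. Each pairing can run endo or exo, named by the ethyl group on C3. That makes four paths from the same two molecules: endo meta, exo para, endo para and exo meta.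

Which of the four should have the smallest barrier? The forecaster reasoned that the acetoxy oxygen on C8 would push electron density onto the adjacent end C1 and that C1 would be the better nucleophile. It reasoned that C3 would be the electrophilic end of the imine, whereas N4 would carry the lone pair and would be the electron-rich end. Pairing C1 with C3 should therefore suit that polarization, and the para pairing should fight it. The forecaster argued that an imine would offer no carbonyl for attraction in the endo arrangement and that the ethyl group on C3 would pay a penalty there. It judged that exo should lie below endo in both series, with that difference smaller than the gap between meta and para. The forecaster expected that exo meta would be favoured, then endo meta, then exo para, with endo para highest.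

For the energies, the level is ωB97M-V/def2-TZVP//B3LYP-D3(BJ)/def2-SVP in the gas phase, the energies are given in electronic energy and a barrier is counted from the separated molecules, unless something else is named. The blind forecast that the barriers would rise in the order the exo meta path, the endo meta path, the exo para path and the endo para path does not hold: in rising order of the barrier in electronic energy above the separated molecules at ωB97M-V/def2-TZVP//B3LYP-D3(BJ)/def2-SVP in the gas phase: the exo meta path, 21.6 kcal/mol; the exo para path, 24.0 kcal/mol; the endo meta path, 25.5 kcal/mol; the endo para path, 27.1 kcal/mol.

How far has each new bond come at its transition state? Each of these structures holds the reacting atoms in a ring of six. To follow the bonds, one convention is needed: by bond order is meant the Wiberg bond order in the IAO basis, by charge the IAO charge, at B3LYP-D3(BJ)/def2-SVP.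

Begin with C1-C3 and C7-N4 in the endo arrangement. C1-C3 has made 37% of its change in bond order at the transition state of the endo meta path, and C7-N4 has made 43% of its change in bond order. As for the place on the path, the transition state of the endo meta path is central.

The para pairing in its exo form brings C7-C3 and C1-N4 into play. C7-C3 has made 28% of its change in bond order at the transition state of the exo para path, and C1-N4 has made 48% of its change in bond order. At the transition state of the exo para path, C1-N4 is further along than C7-C3, and the transition state of the exo para path is early.

The endo para structure builds those two bonds as well. C7-C3 has made 38% of its change in bond order at the transition state of the endo para path, and C1-N4 has made 43% of its change in bond order. At the transition state of the endo para path, C1-N4 and C7-C3 are about equally far along, and the transition state of the endo para path is central.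

Back on the meta pairing, the exo structure builds C1-C3 and C7-N4 once again. C1-C3 has made 19% of its change in bond order at the transition state of the exo meta path, and C7-N4 has made 52% of its change in bond order. At the transition state of the exo meta path, C7-N4 is further along than C1-C3, and the transition state of the exo meta path is early.

Now set the two exo paths beside each other. The exo meta path is favoured over the exo para path, of the paths computed, and the barrier in electronic energy above the separated molecules at ωB97M-V/def2-TZVP//B3LYP-D3(BJ)/def2-SVP in the gas phase of the exo para path lies 2.4 kcal/mol above that of the exo meta path.

The two products come next. In rising order of the reaction energy in electronic energy between the separate, relaxed molecules of the two sides at ωB97M-V/def2-TZVP//B3LYP-D3(BJ)/def2-SVP in the gas phase: the endo meta path, -35.2 kcal/mol, and the exo meta path, -35.2 kcal/mol, and the endo para path, -34.7 kcal/mol, and the exo para path, -34.7 kcal/mol, about the same.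

What do the imine atoms look like at the four transition states? Take C3 to begin with. The endo pair shows a charge of 0.04 e on C3 at the transition state of the endo meta path and a charge of 0.03 e on C3 at the transition state of the endo para path. The exo pair shows a charge of 0.01 e on C3 at the transition state of the exo meta path and a charge of 0.00 e on C3 at the transition state of the exo para path. Does the charge on C3 at the transition state go with the barrier?

Among the four paths, in every pair that differs in both, the lower barrier in electronic energy above the separated molecules at ωB97M-V/def2-TZVP//B3LYP-D3(BJ)/def2-SVP in the gas phase goes with the less positive charge on C3 at the transition state; in three further pairs the barrier differs though that charge does not.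

Now the charges on N4. In rising order of the charge on N4 at the transition state: the endo meta path, -0.26 e, and the endo para path, -0.26 e, about the same; the exo para path, -0.21 e; the exo meta path, -0.17 e. And does the charge on N4 at the transition state go with the barrier?

Among the four paths, in every pair that differs in both, the lower barrier in electronic energy above the separated molecules at ωB97M-V/def2-TZVP//B3LYP-D3(BJ)/def2-SVP in the gas phase goes with the less negative charge on N4 at the transition state; in one further pair the barrier differs though that charge does not.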